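In `CC[CH:1]=[N+:3]=[N-:5].C[C:4]1=[CH:2]C1>>CC[C@@H:1]1[N:3]=[N:5][C@@:4]2(C)C[C@@H:2]12` two bonds have to be made, C1-C2 and N5-C4, and no bond has to be broken outright; C1-N3 drops to a single bond, and C2-C4 drops to a single bond. The step drawn here, read from left to right, is a 1,3-dipolar cycloaddition of a diazo compound to an alkene. The diazo compound `CC[CH:1]=[N+:3]=[N-:5]` has C1, N3 and N5 in a row at its reacting end. As drawn, C1 is doubly bonded to N3, N3 carries a formal positive charge and is doubly bonded to N5, and the terminal atom N5 carries a formal negative charge. C1 bears one hydrogen and an ethyl group. The alkene `C[C:4]1=[CH:2]C1` is a three-membered carbon ring with its double bond inside the ring, between C2 and C4. C4 bears a methyl group and C2 bears one hydrogen; the third ring atom is an unlabelled methylene carbon bonded to both. The two new bonds pair the ethyl-bearing carbon C1 with the hydrogen-bearing ring carbon C2, and the terminal nitrogen N5 with the methyl-bearing ring carbon C4. At the saddle point the reacting atoms form a ring of five atoms. In the product `CC[C@@H:1]1[N:3]=[N:5][C@@:4]2(C)C[C@@H:2]12` a new ring runs through C1, N3, N5, C4 and C2, with a double bond between N3 and N5 and no formal charges. The three-membered ring remains and shares C2-C4 with the new ring. C1, C2 and C4 are each drawn with a defined configuration. The geometries come from B3LYP-D3(BJ)/def2-SVP; the barriers, electronic energies in the gas phase, count from the separated molecules. Between M06-2X/def2-TZVP and ωB97M-V/def2-TZVP this step's barrier moves by -1.2 kcal/mol: from 10.6 kcal/mol to 9.4 kcal/mol. Among the 633 steps of its class computed alike the median move is -1.5 kcal/mol; between -2.0 kcal/mol and -0.9 kcal/mol lie eight of ten: this step lies inside that span. What to allow for on a next step of this class computed alike: 0.6 kcal/mol around the barrier at M06-2X/def2-TZVP with the class's median added, as in eight of ten or more of these steps. Held against this step: the sum, 9.1 kcal/mol, lies 0.3 kcal/mol from the barrier at ωB97M-V/def2-TZVP, 9.4 kcal/mol: inside the allowance.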